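Question: which bonds have to be made and broken in `Cl[C:2]1=[CH:10][CH:13]=[CH:12][CH2:5][CH2:7]1.CN1C(=O)[CH:4]=[CH:8]C1=O>>Cl[c:2]1[cH:10][cH:13][cH:12][cH:5][cH:7]1.CN1C(=O)[CH2:4][CH2:8]C1=O`, and what barrier belongs to this step in two kinds of calculation? The step drawn here, read from left to right, is a transfer of two hydrogens from a dihydroarene to an alkene, drawn as one step.

Two bonds have to be made, H5-C4 and H7-C8, and two have to be broken, H5-C5 and C7-H7. The molecule that gives up the hydrogens is `Cl[C:2]1=[CH:10][CH:13]=[CH:12][CH2:5][CH2:7]1`, a six-membered carbon ring with a chlorine on C2. Its two double bonds, C2-C10 and C13-C12, are joined through the single bond C10-C13. The remaining two ring atoms, C5 and C7, are neighbouring methylene carbons: C5 is bonded to C12 and carries H5, and C7 is bonded to C2 and carries H7. Each of them also carries a second hydrogen, which stays in place. The molecule that takes up the hydrogens is `CN1C(=O)[CH:4]=[CH:8]C1=O`, a five-membered ring of four carbons and one nitrogen. The nitrogen bears a methyl group and stands between two carbonyl groups. The other two ring atoms, C4 and C8, are joined by a carbon-carbon double bond, and each bears one hydrogen and one carbonyl carbon. H5 passes from C5 to C4, and H7 passes from C7 to C8. C4-C8 drops to a single bond. In the six-membered ring, C5-C7, C5-C12, C7-C2 and C10-C13 gain double-bond character, and C2-C10 and C13-C12 lose the double bonds drawn for them. The new ring in `Cl[c:2]1[cH:10][cH:13][cH:12][cH:5][cH:7]1` is a benzene ring that keeps its chlorine on C2, and in `CN1C(=O)[CH2:4][CH2:8]C1=O` C4 and C8 are now methylene carbons bearing H5 and H7.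

Gas phase, electronic energies, barriers from the separated molecules; the geometries come from B3LYP-D3(BJ)/def2-SVP. At B3LYP-D3(BJ)/def2-SVP this step's barrier is 15.8 kcal/mol, at B3LYP-D3(BJ)/def2-TZVP 20.5 kcal/mol: a move by +4.7 kcal/mol. For that change the class's median is +4.1 kcal/mol over 32 steps computed alike; eight of ten lie between +3.4 kcal/mol and +4.9 kcal/mol; this step lies inside that span. In eight of ten or more of these steps the class's median, added to the barrier at B3LYP-D3(BJ)/def2-SVP, gave the barrier at B3LYP-D3(BJ)/def2-TZVP to within 0.8 kcal/mol: on a next step of the class computed alike allow for that much. For this step too the sum came within the allowance: 19.9 kcal/mol, 0.6 kcal/mol from its barrier at B3LYP-D3(BJ)/def2-TZVP; without the median added the miss is 4.7 kcal/mol; this step is itself among the 32 steps counted. B3LYP-D3(BJ)/def2-TZVP puts this step's barrier too low: on the same geometries ωB97M-V/def2-TZVP gives 27.5 kcal/mol.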